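What is the barrier of the step `FC(F)[C:3]#[C:7][CH2:6][O:1][S:8]c1ccccc1>>FC(F)[C:3](=[C:7]=[CH2:6])[S@@:8](c1ccccc1)=[O:1]`, and what does its transition state look like?

At the sight of the two structures the forecaster pictured a single cyclic shift in which S8 would swing toward the far alkyne carbon C3 while C6-O1 would loosen. The triple bond was expected to slide so that C7 would become the central allene carbon and C6 the terminal methylene. The forecaster judged the sulfinyl group to be much more stable than the sulfenate ester. It inferred a large driving force from that contrast. The forecaster argued that a strongly exothermic step should reach an early transition state. That should leave the new bond to sulfur still long and the old carbon-oxygen bond only modestly stretched. The forecaster expected the forming bond to lie beyond its final length and the breaking bond beyond its reactant value.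

For the barrier, the forecaster thought the substituents would help. The difluoromethyl group on C3 was thought to withdraw electron density and make C3 the more electrophilic alkyne end, which should ease the approach of sulfur, but that ranking is probably mistaken, as such a group usually makes the other end, C7, the more electrophilic one. The phenyl group on S8 was thought to spread the partial positive charge that would build at sulfur. The forecaster assumed that neither group would stand in the way of the shift, and it concluded that the barrier should stay low.

The step drawn here, read from left to right, is a [2,3]-sigmatropic rearrangement of a propargylic sulfenate to an allenyl sulfoxide.

The drawing fixes what has to change. In the reactant, O1 is bonded to C6 and to S8, and C3 and C7 are the two carbons of the triple bond. In the product, C3, C7 and C6 form an allene chain, with S8 on C3 and O1 doubly bonded to S8. C3-S8 forms and C6-O1 breaks. The phenyl ring stays on sulfur throughout, and the difluoromethyl group stays on C3. At the transition state the reacting atoms form a ring of five atoms.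

The answer now takes the two changing bonds in turn. For the new bond to sulfur, the calculation has C3-S8 at 1.87 Å at the product end of the path and C3-S8 at 2.21 Å at the transition state. The forecast of 2.45 Å for C3-S8 turned out 0.24 Å too long.

The optimised structures have C6-O1 at 1.42 Å at the reactant end of the path and C6-O1 at 1.82 Å at the transition state. On the carbon-oxygen side, the forecast of 1.95 Å for C6-O1 turned out 0.13 Å too long, which counts as a hit.

The next question is the look of the saddle point. For this question, by bond order is meant the Wiberg bond order in the IAO basis, by charge the IAO charge, at B3LYP-D3(BJ)/def2-SVP. The two bonds in question carry a C3-S8 bond order of 0.44 at the transition state and a C6-O1 bond order of 0.52. Along the rest of the ring, the same structure has a C7-C6 bond order of 1.38, an O1-S8 bond order of 1.10 and a C3-C7 bond order of 2.25. C3-S8 has covered 58% of the way to its product bond order, and C6-O1 has covered 46% of the way to its product bond order. On average the two forming and breaking bonds stand at 52% of their change in bond order. As to the position of the saddle point on the path, the blind forecast that the transition state would be early does not hold: the saddle point is central. Along the path the bonds change in one stage.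

The energies remain to be answered. Here the level is ωB97M-V/def2-TZVP//B3LYP-D3(BJ)/def2-SVP in the gas phase, energies are told in electronic energy and a barrier is measured from the reactant at its lowest located minimum, save where something else is named. For the whole step, the calculation has a reaction energy of -4.5 kcal/mol at ωB97M-V/def2-TZVP//B3LYP-D3(BJ)/def2-SVP in the gas phase, in electronic energy, between the reactant and the product, each at its lowest located minimum. The climb comes out as a 19.1 kcal/mol barrier at ωB97M-V/def2-TZVP//B3LYP-D3(BJ)/def2-SVP in the gas phase, in electronic energy, above the reactant at its lowest located minimum. The blind forecast of 20.0 kcal/mol for the barrier in electronic energy above the reactant at its lowest located minimum at ωB97M-V/def2-TZVP//B3LYP-D3(BJ)/def2-SVP in the gas phase turned out 0.9 kcal/mol too high, which counts as a hit.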